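In `c1ccc([C:8]#[N+:1][CH2-:4])cc1.[CH2:9]=[CH2:5]>>c1ccc([C:8]2=[N:1][CH2:4][CH2:5][CH2:9]2)cc1` two new bonds have to be made, C8-C9 and C4-C5, and none breaks.

The step drawn here, read from left to right, is a 1,3-dipolar cycloaddition of a nitrile ylide to an alkene.

What are the two molecules? The nitrile ylide `[CH2-:4][N+:1]#[C:8]c1ccccc1` carries a phenyl group on C8. C8 is triple-bonded to N1, which bears the formal positive charge, and N1 is bonded to the methylene carbon C4, which bears the formal negative charge. The alkene `[CH2:9]=[CH2:5]` is ethene, with C9 and C5 as its two methylene ends.

Which existing bonds change as drawn? C9-C5 drops to a single bond. The carbon-nitrogen triple bond of the ylide becomes a double bond, and both formal charges are gone.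

What does the product look like? `c1ccc([C:8]2=[N:1][CH2:4][CH2:5][CH2:9]2)cc1` is a neutral ring of five atoms, joined in the order C8, N1, C4, C5, C9 and closed back to C8. The phenyl-bearing C8 is the carbon of the carbon-nitrogen double bond, and C4, C5 and C9 are the three methylene carbons of the ring.

The level is B3LYP-D3(BJ)/def2-SVP throughout, and the kind of energy is electronic; no structure was relaxed in a solvent model: each such model acts on the gas-phase geometries as they are; the zero of every barrier is the separated molecules.

From the gas phase to a conductor-like polarizable continuum model of acetonitrile this step's barrier goes from 2.2 kcal/mol to 3.8 kcal/mol: the change of medium shifts the barrier by +1.6 kcal/mol.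

With 166 steps of this class counted, eight of ten shifts lie from +0.8 kcal/mol to +2.7 kcal/mol, around a median of +1.8 kcal/mol; this step is one of the counted; it lies within that span.

As for a further step of this class, the barrier in the gas phase plus 1.8 kcal/mol serves as the estimate of the one in the conductor-like model of acetonitrile, plus or minus 1.0 kcal/mol, the farthest that the span runs from its median; what the margin covers is the shift's spread among the counted steps, not a model's error; more than half of the median shift is margin here (1.0 kcal/mol of 1.8 kcal/mol): the direction carries to a further step, the size much less so.

Carried out on this step, the rule gives 2.2 kcal/mol plus 1.8 kcal/mol, that is 4.0 kcal/mol; in the conductor-like model of acetonitrile the calculation finds 3.8 kcal/mol, and that leaves 0.2 kcal/mol, inside the margin; without the 1.8 kcal/mol of the rule the gap is 1.6 kcal/mol.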